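`[O+:1]([O-:7])=[CH2:8].C=[C:9]=[O:4]`

Two bonds have to be made in this step: C8-O4 forms and O7-C9 forms. In `[O+:1]([O-:7])=[CH2:8]` the methylene carbon C8 is doubly bonded to the positively charged O1, and O1 carries the negatively charged O7. In `C=[C:9]=[O:4]` the carbon C9 is doubly bonded to O4 on one side and to a methylene carbon on the other. In the product `C=[C:9]1[O:7][O:1][CH2:8][O:4]1` C8-O1 drops to a single bond and O4-C9 drops to a single bond, while the double bond from C9 to the outer methylene carbon remains as drawn. The formal charges of the reactant are gone in the product. The product ring has five members: two carbons and three oxygens.

No bond is broken outright, and both reactants enter as whole molecules. How high, then, is the saddle point, and from which starting point is its height to be counted? A convention comes before any number: energies are given in electronic energy at ωB97M-V/def2-TZVP//B3LYP-D3(BJ)/def2-SVP in the gas phase, unless something else is named, and a barrier is counted from the separated molecules. On that footing the calculation gives a barrier of -5.7 kcal/mol in electronic energy above the separated molecules at ωB97M-V/def2-TZVP//B3LYP-D3(BJ)/def2-SVP in the gas phase.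

Is there a second starting point for two molecules that approach one another? The same saddle point also shows a barrier of 1.3 kcal/mol in electronic energy above the complex of the two partners at ωB97M-V/def2-TZVP//B3LYP-D3(BJ)/def2-SVP in the gas phase. How far apart do the two starting points lie? In the optimised structures, counted from the complex of the two partners the barrier in electronic energy at B3LYP-D3(BJ)/def2-SVP in the gas phase is 8.1 kcal/mol higher than counted from the separated molecules. One caution: in a basis of this size each partner borrows the other's basis functions once the two are close, which lowers the complex and the transition state by a few kcal/mol against the separated molecules (basis-set superposition).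

What do other methods make of the same geometries? Side by side, with the saddle point and the minima on both sides kept as optimised at B3LYP-D3(BJ)/def2-SVP, the barrier in electronic energy above the separated molecules in the gas phase comes to -6.9 kcal/mol at B3LYP-D3(BJ)/def2-SVP, -5.3 kcal/mol at M06-2X/def2-TZVP, -7.4 kcal/mol at PBE0-D3(BJ)/def2-SVP, -4.8 kcal/mol at PBE0-D3(BJ)/def2-TZVP and -5.7 kcal/mol at ωB97M-V/def2-TZVP. The shifts come next, one method at a time. To begin, in electronic energy in the gas phase, the change from B3LYP-D3(BJ)/def2-SVP to M06-2X/def2-TZVP//B3LYP-D3(BJ)/def2-SVP raises the barrier, counted from the separated molecules, by 1.5 kcal/mol. Next, in electronic energy in the gas phase, the change from B3LYP-D3(BJ)/def2-SVP to PBE0-D3(BJ)/def2-SVP//B3LYP-D3(BJ)/def2-SVP moves the barrier, counted from the separated molecules, by 0.5 kcal/mol, which counts as about the same. Then, in electronic energy in the gas phase, the change from B3LYP-D3(BJ)/def2-SVP to PBE0-D3(BJ)/def2-TZVP//B3LYP-D3(BJ)/def2-SVP raises the barrier, counted from the separated molecules, by 2.0 kcal/mol.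

The surroundings are the remaining variable. What does a continuum around the molecules do to the count? According to the computed energies, going from the gas phase to a conductor-like polarizable continuum model of toluene at B3LYP-D3(BJ)/def2-SVP, in electronic energy, moves the barrier, counted from the separated molecules, by 0.5 kcal/mol, which counts as about the same.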